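`CO[C@@H:6]1[C:1](=O)[CH:4]=[C:9]1O[Si](C)(C)C>>CO/[CH:6]=[C:9](/O[Si](C)(C)C)[CH:4]=[C:1]=O`

`CO[C@H:6]1[C:1](=O)[CH:4]=[C:9]1C(C)=O>>CO/[CH:6]=[C:9](/C(C)=O)[CH:4]=[C:1]=O`

Each of the two reactions drawn here, read from left to right, is an electrocyclic ring opening of a cyclobutenone to a vinylketene.

The trimethylsiloxy member and the acetyl member differ in one group, the group on C9: in the trimethylsiloxy member it is a trimethylsiloxy group, bound through its oxygen, and in the acetyl member an acetyl group, bound through its carbonyl carbon. The rest of the two structures is the same. Each reactant is a four-membered carbon ring that holds a ketone and a ring double bond. Around the ring of either member, the ketone carbon C1 is bonded to C4, which bears a hydrogen; C4 is double-bonded to C9; C9 is bonded to C6; and C6, which bears a hydrogen and a methoxy group, is bonded to C1. The ring opens at C1-C6, the one bond that breaks in both reactions. No bond forms. C1-C4 rises to a double bond, C9-C6 rises to a double bond, and C4-C9 drops to a single bond. The changed group stands on C9, which is neither end of the breaking bond: C9 is next to C6, and it is an end of both C4-C9 and C9-C6. Each product is an open chain in which C1 is the ketene carbon and keeps its oxygen, while C6 keeps its methoxy group.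

A barrier means, for both members, the height above the reactant at its lowest located minimum; gaps of 1.0 kcal/mol or less are left uncalled; the energies in both media rest on the geometries optimised in the gas phase; the numbers compared are electronic energies at B3LYP-D3(BJ)/def2-SVP.

The trimethylsiloxy member comes to a barrier of 35.2 kcal/mol in the gas phase, the acetyl member to one of 31.2 kcal/mol: the acetyl member has the lower one, by 4.0 kcal/mol.

For the trimethylsiloxy member the barrier in a conductor-like polarizable continuum model of acetonitrile is 35.4 kcal/mol, for the acetyl member it is 31.5 kcal/mol; the acetyl member's is the lower by 3.9 kcal/mol.

Going from the gas phase to the conductor-like model of acetonitrile, the barrier of the trimethylsiloxy member moves by +0.2 kcal/mol, that of the acetyl member by +0.3 kcal/mol: the gap (the acetyl member's barrier less the trimethylsiloxy member's) goes from -4.0 kcal/mol to -3.9 kcal/mol and so moves by 0.1 kcal/mol.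

Among 350 counted pairs that 307 reactions of the class form, a gap moves by 0.4 kcal/mol in the median where a barrier moves by 1.4 kcal/mol (sizes alone), and by 0.7 kcal/mol or less in eight pairs of ten; where the gap is called in the gas phase, in 237 pairs, the order holds in the conductor-like model of acetonitrile in 213, turns in none and is too close to call in 24; this pair is one of those counted.

With a further pair of the class in view, the estimate of the gap in the conductor-like model of acetonitrile is the gap in the gas phase, to within 0.7 kcal/mol in eight cases of ten; against a gap's 0.4 kcal/mol, a barrier's own median move is 1.4 kcal/mol: twice as much or more; the 0.7 kcal/mol comes from the spread of the gaps' moves and holds nothing of the error of the continuum model.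

This pair's gap moves by 0.1 kcal/mol, within the 0.7 kcal/mol that eight of ten keep; the pair's order holds: the acetyl member has the lower barrier in the gas phase and in the conductor-like model of acetonitrile.

How often such an estimate holds was counted on some computed cases of the class; for further cases it may hold less often.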